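`CC(=O)[C:7](C)=[N+:5]=[N-:9].c1coc([C:2]#[N:1])n1`

C7, the diazo carbon of `CC(=O)[C:7](C)=[N+:5]=[N-:9]`, bears a methyl group and an acetyl group, and its third neighbour is N5, the central atom of the diazo group, with N9 at the end of that chain. As drawn, N5 has a formal positive charge and N9 a formal negative charge. C2, the cyano carbon of `[N:1]#[C:2]c1ncco1`, is bonded to the oxazole ring at the ring carbon that stands between the ring oxygen and the ring nitrogen, and N1 at the far end of the cyano group bears no other atom. Neither C7 nor C2 carries a hydrogen. The reaction as drawn is `CC(=O)[C:7](C)=[N+:5]=[N-:9].c1coc([C:2]#[N:1])n1>>CC(=O)[C@:7]1(C)[N:5]=[N:9][N:1]=[C:2]1c1ncco1`. The step drawn here, read from left to right, is a 1,3-dipolar cycloaddition of a diazo compound to a nitrile.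

The chain C7, N5, N9 offers its two ends, and the cyano group offers C2 and N1, joined by a triple bond in the nitrile. Two bonds form: C7-C2 and N9-N1. At the saddle point the reacting atoms form a ring of five atoms. C7-N5 drops to a single bond. C2-N1, triple in the nitrile, is a double bond in the product. N5-N9 is drawn as a double bond on each side of the arrow. The acetyl group, the methyl group and the oxazole ring are drawn unchanged.

The product holds a new ring of three nitrogens and two carbons and carries no formal charge. C7 now bears four different groups, the methyl group, the acetyl group, N5 and C2, and is drawn as a stereocentre of one configuration, while C2 bears the oxazole ring.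

The geometries come from B3LYP-D3(BJ)/def2-SVP; the barriers, electronic energies in the gas phase, count from the separated molecules. From B3LYP-D3(BJ)/def2-SVP to ωB97M-V/def2-TZVP this step's barrier goes from 16.5 kcal/mol to 19.1 kcal/mol: by +2.6 kcal/mol. Its class, 51 steps computed alike, has a median of +3.6 kcal/mol for that change, with eight of ten from +2.9 kcal/mol to +7.6 kcal/mol: this step lies under the lower end of that span. The barrier at B3LYP-D3(BJ)/def2-SVP with the class's median added came within 4.0 kcal/mol of the barrier at ωB97M-V/def2-TZVP in eight of ten or more of these steps: allow for as much on a next step of the class. For this step too the sum came within the allowance: 20.1 kcal/mol, 1.0 kcal/mol from its barrier at ωB97M-V/def2-TZVP; that allowance is the span's longer side: a step can lie beyond the nearer end of the span and within the allowance; without the median added the miss is 2.6 kcal/mol; this step is one of the 51 steps counted.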